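What can be read from the drawn structures alone? The reactant `C[C:6]1(C)O[CH:1]=[C:4](O)[C:5]1=O` is a five-membered ring holding one oxygen. C6 carries two methyl groups and is bonded to the ring oxygen and to the carbonyl carbon C5. C1 bears a hydrogen, is bonded to the same ring oxygen, and is drawn with a double bond to C4. C4 carries a hydroxyl group and is the neighbour of C5.

What has to change to reach `C[C:6]1(C)O[C@H:1]1[C:4](O)=[C:5]=O`? C6-C5 breaks. C6-C1 forms, and with the oxygen that already joins these two carbons a three-membered ring closes. C4-C1 drops to a single bond. C5-C4 rises to a double bond, so C5, still doubly bonded to its oxygen, ends up outside any ring with two double bonds. The hydroxyl group stays on C4 and the two methyl groups stay on C6.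

At the saddle point the reacting atoms C6, C1, C4 and C5 form a ring of four atoms. The saddle point and the minima on both sides of it were optimised at B3LYP-D3(BJ)/def2-SVP; each further level named below is a single point on those structures.

A sceptic now asks three things. How high is the barrier? What part of that number belongs to the dispersion term? What does a change of level do to it? Before any answer the convention must be fixed: unless something else is named, an energy here is an electronic energy at B3LYP-D3(BJ)/def2-SVP in the gas phase, and a barrier is counted from the minimum at the reactant end of the path.

Take the dispersion term as the opening question: at B3LYP-D3(BJ)/def2-SVP, in electronic energy, the D3(BJ) dispersion term moves the barrier, counted from the minimum at the reactant end of the path, by 0.4 kcal/mol, which counts as about the same.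

Next comes a different level with the triple-zeta basis set. For this saddle point, set against B3LYP-D3(BJ)/def2-SVP, M06-2X/def2-TZVP//B3LYP-D3(BJ)/def2-SVP moves the barrier, counted from the minimum at the reactant end of the path, by 0.2 kcal/mol, which counts as about the same, both in electronic energy in the gas phase.

What of the remaining level? Here, set against B3LYP-D3(BJ)/def2-SVP, ωB97M-V/def2-TZVP//B3LYP-D3(BJ)/def2-SVP moves the barrier, counted from the minimum at the reactant end of the path, by 0.8 kcal/mol, which counts as about the same, both in electronic energy in the gas phase.

With the shifts told, the question of the heights themselves remains, and for this step the barrier in electronic energy above the minimum at the reactant end of the path in the gas phase, always with the saddle point and the minima on both sides as optimised at B3LYP-D3(BJ)/def2-SVP, comes to 82.0 kcal/mol at B3LYP-D3(BJ)/def2-SVP, 81.7 kcal/mol at B3LYP/def2-SVP, 81.8 kcal/mol at M06-2X/def2-TZVP and 82.8 kcal/mol at ωB97M-V/def2-TZVP.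

And what separates the two ends of the path? The geometry's own level yields a reaction energy in electronic energy between the minima at the two ends of the path at B3LYP-D3(BJ)/def2-SVP in the gas phase that comes to 41.5 kcal/mol. Leaving the dispersion term out, one obtains a reaction energy in electronic energy between the minima at the two ends of the path at B3LYP/def2-SVP//B3LYP-D3(BJ)/def2-SVP in the gas phase that comes to 40.4 kcal/mol. The third level in the series returns a reaction energy in electronic energy between the minima at the two ends of the path at M06-2X/def2-TZVP//B3LYP-D3(BJ)/def2-SVP in the gas phase that comes to 36.1 kcal/mol. The closing entry of the series is a reaction energy in electronic energy between the minima at the two ends of the path at ωB97M-V/def2-TZVP//B3LYP-D3(BJ)/def2-SVP in the gas phase that comes to 37.8 kcal/mol.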